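A: Take the step `C[n:1]1[nH][c:7](O)[c:5](N)[c:4]1=[O:3]>>C[N:1]1N[C@:7]1(O)[C:5](N)=[C:4]=[O:3]`. The forecaster could see the two drawn structures, the list of bonds that change, and the method to be used. It saw no energy, no distance and no bond order.

B: What do the structures alone say?

A: The reactant `C[n:1]1[nH][c:7](O)[c:5](N)[c:4]1=[O:3]` is a five-membered ring. N1 carries the methyl group and is bonded to C4, the carbonyl carbon. In the product `C[N:1]1N[C@:7]1(O)[C:5](N)=[C:4]=[O:3]` N1 sits in a three-membered ring with the other nitrogen and C7, the carbon that bears the hydroxyl group. N1-C4 breaks and N1-C7 forms. C5-C7 drops to a single bond, and C4 keeps O3 and is drawn with a second double bond to C5, so a ketene hangs on the small ring. The reacting atoms N1, C4, C5 and C7 make a ring of four.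

B: How did the forecaster get from there to a barrier?

A: The forecaster reasoned that breaking N1-C4 would give up an amide-type linkage and the cyclic delocalization of the ring. It thought that the product would be energy-rich, with a three-membered ring next to a ketene. The forecaster held that the amino group on C5 and the hydroxyl group on C7 would offer some relief. It therefore expected a very costly step.

B: And the geometry of the saddle point?

A: The forecaster argued that the product should lie high above the reactant, so the transition state should look like the product. It expected N1-C4 to be well stretched and N1-C7 to be mostly made. Its guess on position was a late transition state.

B: Then the geometry from the calculation.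

A: The calculation gives an N1-C4 distance of 1.40 Å at the reactant end of the path and an N1-C7 distance of 1.42 Å at the product end of the path. At the saddle point it finds N1-C7 at 1.76 Å and N1-C4 at 1.81 Å at the transition state.

B: How far have the two bonds changed there?

A: A word on definitions: charges are IAO charges and bond orders are Wiberg bond orders in the IAO basis, at B3LYP-D3(BJ)/def2-SVP. By that count, N1-C7 has made 52% of its change in bond order at the transition state, and N1-C4 has made 56% of its change in bond order. The calculation also gives a synchronicity of 0.96 at the transition state, and the path has a single stage.

B: Does the ketene show in the bond orders?

A: The calculation puts C4-C5 with a bond order of 1.39 at the transition state and C4-O3 with a bond order of 1.85.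

B: Now the energies. On what footing?

A: The convention: what follows is electronic energy at ωB97M-V/def2-TZVP on geometries from B3LYP-D3(BJ)/def2-SVP in the gas phase wherever nothing else is named, with each barrier counted from the minimum at the reactant end of the path. For the reaction as a whole the calculation gives a reaction energy of 53.4 kcal/mol in electronic energy between the minima at the two ends of the path at ωB97M-V/def2-TZVP//B3LYP-D3(BJ)/def2-SVP in the gas phase. For the climb, the same saddle point gives a barrier in electronic energy above the minimum at the reactant end of the path in the gas phase of 86.3 kcal/mol at B3LYP-D3(BJ)/def2-SVP, 85.0 kcal/mol at M06-2X/def2-TZVP and 83.4 kcal/mol at ωB97M-V/def2-TZVP.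

B: Go through the guesses one at a time. The bond that forms?

A: On that distance, the blind forecast of 1.70 Å for N1-C7 at the transition state came out 0.06 Å too short, which counts as a hit.

B: The bond that breaks?

A: There, the forecast of 1.90 Å for N1-C4 came out 0.09 Å too long, which counts as a hit.

B: The position along the path?

A: On that point, the blind forecast that the transition state would be late does not hold: this is a central transition state.

B: And the barrier?

A: On the height, the blind forecast of 68.0 kcal/mol for the barrier in electronic energy above the minimum at the reactant end of the path at ωB97M-V/def2-TZVP//B3LYP-D3(BJ)/def2-SVP in the gas phase came out 15.4 kcal/mol too low.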